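`C[Si](C)(C)[C:1]1=[CH:4][CH:8]=[CH:6][CH2:9][S:2]1`

Trust the drawing first, and only the drawing. A trimethylsilyl group sits on C1. C1 has S2 as one ring neighbour and is double-bonded to its other ring neighbour, C4. S2 is bonded on its far side to C9, a methylene carbon, and C9 is joined to C6. C6 is double-bonded to C8, and C8 is joined to C4, which closes a six-membered ring of five carbons and one sulfur. The silyl group stays on C1 on both sides of the step as drawn: `C[Si](C)(C)[C:1]1=[CH:4][CH:8]=[CH:6][CH2:9][S:2]1>>C[Si](C)(C)[C:1](/[CH:4]=[CH:8]\[CH:6]=[CH2:9])=[S:2]`.

The step drawn here, read from left to right, is a six-electron ring opening of a 2H-thiopyran, in which the bond from sulfur to the saturated ring carbon breaks, to an open-chain thiocarbonyl compound with a cis middle double bond.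

Compare the two sides atom by atom. S2-C9 breaks. S2-C1 rises to a double bond, C9-C6 rises to a double bond, and C8-C4 rises to a double bond. C6-C8 drops to a single bond, and C4-C1 drops to a single bond.

The forecaster saw these structures and no number. The forecaster reasoned that the carbon-sulfur sigma bond would be relatively weak. It reasoned that conjugation through the new thiocarbonyl group should lower the cost of breaking that bond. The forecaster expected the weak thiocarbonyl pi bond to leave the open chain somewhat higher in energy than the ring. The transition state would then be late because the open chain should be the less stable isomer. The bond to sulfur would have to be substantially broken before the new pi system forms. The forecaster pictured a single stage in which bond breaking and pi reorganization would run together.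

Those are claims, and claims need testing.

What follows is electronic energy at B3LYP-D3(BJ)/def2-SVP in the gas phase, with each barrier counted from the minimum at the reactant end of the path, wherever nothing else is named; by bond order is meant the Wiberg bond order in the IAO basis, by charge the IAO charge.

How long is S2-C9 at the low end of the climb, and how much of a bond is left there? The point at 2% of the stretch of the path in which the bonds change has an electronic energy at B3LYP-D3(BJ)/def2-SVP in the gas phase of 6.5 kcal/mol above the minimum at the reactant end of the path, with 1.93 Å for S2-C9 (bond order 0.93). Where does S2-C9 pass the midpoint of its change? S2-C9 has made half of its change by 49% of the stretch of the path in which the bonds change. And where does the saddle point lie? The transition state is reached at 72% of that stretch. On its position, the blind forecast that the transition state would be late holds: judged by how far the bond change has come at the transition state, 79% (under 40% early, over 60% late), the transition state is late; the per cent of the stretch says where it lies on the way, which is another measure.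

How high does that saddle point stand? The calculation gives a 32.8 kcal/mol barrier at ωB97M-V/def2-TZVP//B3LYP-D3(BJ)/def2-SVP in the gas phase, in electronic energy, above the minimum at the reactant end of the path, beside a 25.0 kcal/mol barrier at B3LYP-D3(BJ)/def2-SVP in the gas phase, in electronic energy, above the minimum at the reactant end of the path. The blind forecast of 26.0 kcal/mol for the barrier in electronic energy above the minimum at the reactant end of the path at B3LYP-D3(BJ)/def2-SVP in the gas phase came out 1.0 kcal/mol too high, which counts as a hit.

And the shape of the path? The blind forecast that the path would run in one stage holds: along the path the bonds change in one stage.

What remains of S2-C9 close to the far end of the stretch? The point at 98% of the stretch of the path in which the bonds change has an electronic energy at B3LYP-D3(BJ)/def2-SVP in the gas phase of 24.2 kcal/mol above the minimum at the reactant end of the path, with 2.92 Å for S2-C9 (bond order 0.14). Next comes a 22.7 kcal/mol reaction energy at B3LYP-D3(BJ)/def2-SVP in the gas phase, in electronic energy, between the minima at the two ends of the path.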